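How far does the barrier of this step shift between two kinds of calculation, and what do I allow for on the next step of its kind?

Let us begin with what sits on the reacting atoms in the reaction as drawn: `O=c1o[cH:3][cH:1][cH:4][c:7]1Cl.c1csc([C:9]#[CH:5])c1>>O=C1O[C@H:3]2[CH:1]=[CH:4][C@:7]1(Cl)[CH:5]=[C:9]2c1cccs1`. The step drawn here, read from left to right, is a Diels-Alder reaction of a 2-pyrone with an alkyne.

The pyrone, `O=c1o[cH:3][cH:1][cH:4][c:7]1Cl`, is a six-membered ring that holds one oxygen atom, with a carbonyl carbon bonded to that oxygen. The other four ring atoms are carbons, and they run C3, C1, C4, C7. C3 is bonded to the ring oxygen and bears a hydrogen. C7 is bonded to the carbonyl carbon and bears the chlorine. C1 and C4 bear one hydrogen each. The alkyne, `[CH:5]#[C:9]c1cccs1`, offers two reacting atoms. C5 is its terminal carbon and bears a hydrogen. C9 bears a thiophene ring, attached through the ring carbon next to sulfur.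

Now the bonds. Two bonds form. C7-C5 forms between the chlorine-bearing carbon and the hydrogen-bearing alkyne carbon. C3-C9 forms between the oxygen-bearing carbon and the thiophene-bearing alkyne carbon. Within the pyrone, C7-C4 drops to a single bond, C1-C3 drops to a single bond, and C4-C1 rises to a double bond. The triple bond C5-C9 becomes a double bond.

The product, `O=C1O[C@H:3]2[CH:1]=[CH:4][C@:7]1(Cl)[CH:5]=[C:9]2c1cccs1`, holds a new six-membered all-carbon ring. C3 and C7 are now its bridgeheads, linked by three bridges of two atoms each: C1 and C4, C5 and C9, and the ring oxygen with the carbonyl carbon.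

Gas phase, electronic energies, barriers from the separated molecules; the geometries come from B3LYP-D3(BJ)/def2-SVP. From B3LYP-D3(BJ)/def2-SVP to ωB97M-V/def2-TZVP this step's barrier goes from 18.2 kcal/mol to 22.6 kcal/mol: by +4.4 kcal/mol. That move has a median of +4.7 kcal/mol in its class (163 steps computed alike) and runs from +4.0 kcal/mol to +7.1 kcal/mol in eight of ten: this step lies inside that span. Add the class's median to a barrier at B3LYP-D3(BJ)/def2-SVP: in eight of ten or more of these steps the sum lay within 2.4 kcal/mol of the barrier at ωB97M-V/def2-TZVP; on a next step of the class allow for as much. This step's own sum, 22.9 kcal/mol, misses its barrier at ωB97M-V/def2-TZVP by 0.3 kcal/mol: within the allowance; taken as it is, the barrier at B3LYP-D3(BJ)/def2-SVP misses that at ωB97M-V/def2-TZVP by 4.4 kcal/mol; this step is one of the 163 steps counted.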